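Bonds to make and break in `CCOC(=O)/[CH:5]=[CH:3]\[CH:7]=[CH:2]/[CH:8]=[C:9]=O>>CCOC(=O)[C@H:5]1[CH:3]=[CH:7][CH:2]=[CH:8][C:9]1=O`: C9-C5 forms, and no bond is lost outright. As drawn, from left to right, this step is a six-electron ring closure of a dienylketene to a cyclohexa-2,4-dienone.

Note to self: walk the chain atom by atom and keep the labels straight. Start at the ester end. The ethyl ester group sits on C5, and C5 also carries one hydrogen. C5 is double-bonded to C3, C3 is single-bonded to C7, C7 is double-bonded to C2, C2 is single-bonded to C8, and C8 is double-bonded to C9. C9 is the central carbon of the ketene: its neighbours are C8 and the ketene oxygen, and it carries no hydrogen and no substituent. C3, C7, C2 and C8 carry one hydrogen each and nothing else. So the two atoms that have to meet are the two ends of the chain: C5, with its ester group, and C9, with its oxygen. As drawn, the ester group and C7 stand cis across C3-C5, and C3 and C8 stand cis across C2-C7.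

Now the product. C9-C5 closes a ring of six carbons: C5, C3, C7, C2, C8, C9. No atom leaves, so reactant and product are isomers. C9 is now a ring ketone carbon, keeping its oxygen, with C8 and C5 as its carbon neighbours. C5 has four different neighbours, namely hydrogen, the ester carbon, C3 and C9, so it is a stereocentre in the drawn product, and the ester group stands right next to the ring ketone.

The remaining changes are drawn along the ring. C9-C8 drops to a single bond. C2-C7 drops to a single bond. C3-C5 drops to a single bond. C8-C2 rises to a double bond. C7-C3 rises to a double bond. That leaves ring double bonds at C7-C3 and C8-C2, linked by the single bond C2-C7, with C8 attached to the ketone carbon C9 and C3 attached to C5. The ester group is drawn alike on both sides.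

A bond's progress is the share made of its change in Wiberg bond order from end to end of the path; the energies, electronic, in the gas phase, at B3LYP-D3(BJ)/def2-SVP, count from the minimum at the reactant end of the path. 10.5 kcal/mol is the barrier, -23.6 kcal/mol the reaction energy. The saddle point has C9-C5 at 2.32 Å (bond order 0.25). There the forming bond has come 25% of its way; in its class, 176 steps computed alike, the median is 26% and eight of ten lie between 24% and 29%: this step lies at the lower edge of that span, within a point of its end. Up to a reaction energy of -29.4 kcal/mol, their median, these steps make up the more downhill half, with saddle points at a median of 25%; the other half at 28%: in this class the bonds have come less far at the saddle points of the more downhill steps; this step is of the less downhill half. Three classes computed alike, in the order of their median reaction energies, each with that median and with the median of how far the bonds have come at its saddle points: 207 steps of the kind a 1,3-dipolar cycloaddition of a nitrile ylide to an alkyne: -86.8 kcal/mol, 19%; this step's own class, 176 steps: -29.4 kcal/mol, 26%; 184 steps of the kind a [1,5]-sigmatropic shift of an acyl group around a cyclopentadiene ring: -2.7 kcal/mol, 49%. On a next step of this step's class allow for 3 points to either side of the class's median: eight of ten or more of its steps lie within that; less far the more downhill that next step is.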